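A: Look at the bonds in `C[S:8][O:4][C@@H:1](C(=O)C(F)(F)F)[C:6]#[CH:3]>>C[S@@:8]([CH:3]=[C:6]=[CH:1]C(=O)C(F)(F)F)=[O:4]`: C3-S8 forms and C1-O4 breaks.

B: So S8 leaves C1 behind, with O4 still attached to it, and ends up on the terminal alkyne carbon C3. What else has to change in the drawing?

A: C6-C1 rises to a double bond, and O4-S8 rises to a double bond. C3-C6 is a triple bond in the reactant and a double bond in the product. The methyl group stays on S8, and the carbonyl group with its trifluoromethyl group stays on C1.

A: As drawn, from left to right, this step is a [2,3]-sigmatropic rearrangement of a propargylic sulfenate to an allenyl sulfoxide.

B: Where do the structures come from?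

A: The saddle point and the minima on both sides were optimised at B3LYP-D3(BJ)/def2-SVP, and every other level is a single point on those geometries. At the saddle point the reacting atoms form a ring of five atoms.

B: How high is that saddle point, and how far does the number differ from level to level?

A: One convention comes first: unless something else is named, an energy here is an electronic energy at B3LYP-D3(BJ)/def2-SVP in the gas phase and a barrier is counted from the reactant at its lowest located minimum.

B: Give me the shifts before the barriers. What does the single point with the basis set of the geometry do?

A: With B3LYP-D3(BJ)/def2-SVP as the reference, ωB97X-D/def2-SVP//B3LYP-D3(BJ)/def2-SVP gives a barrier, counted from the reactant at its lowest located minimum, that is 7.9 kcal/mol higher, in electronic energy in the gas phase.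

B: And the single point with the other basis set?

A: With B3LYP-D3(BJ)/def2-SVP as the reference, ωB97X-D/6-311+G(d,p)//B3LYP-D3(BJ)/def2-SVP gives a barrier, counted from the reactant at its lowest located minimum, that is 5.5 kcal/mol higher, in electronic energy in the gas phase.

B: Now the barriers themselves, in that order, starting from the level of the geometry.

A: The calculation gives a barrier of 16.1 kcal/mol in electronic energy above the reactant at its lowest located minimum at B3LYP-D3(BJ)/def2-SVP in the gas phase. The first single point comes to a barrier of 24.0 kcal/mol in electronic energy above the reactant at its lowest located minimum at ωB97X-D/def2-SVP//B3LYP-D3(BJ)/def2-SVP in the gas phase. The second one stands at a barrier of 21.6 kcal/mol in electronic energy above the reactant at its lowest located minimum at ωB97X-D/6-311+G(d,p)//B3LYP-D3(BJ)/def2-SVP in the gas phase.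

B: What separates the two ends of the step, the sulfenate and the allenyl sulfoxide?

A: Starting again from the level of the geometry, the step shows a reaction energy of -2.7 kcal/mol in electronic energy between the reactant and the product, each at its lowest located minimum at B3LYP-D3(BJ)/def2-SVP in the gas phase. The first single point yields a reaction energy of 0.3 kcal/mol in electronic energy between the reactant and the product, each at its lowest located minimum at ωB97X-D/def2-SVP//B3LYP-D3(BJ)/def2-SVP in the gas phase. The second one yields a reaction energy of -4.9 kcal/mol in electronic energy between the reactant and the product, each at its lowest located minimum at ωB97X-D/6-311+G(d,p)//B3LYP-D3(BJ)/def2-SVP in the gas phase.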